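Question: for the step `C/[C:2]([CH3:6])=[C:7](\C)[N-:3][N+:1]#[C:4]c1ccc(Br)cc1>>C[C:2](=[CH2:6])/[C:7](C)=[N:3]\[N:1]=[CH:4]\c1ccc(Br)cc1`, what does the path of H6 from C6 to C4 look like, where on it does the transition state lie, and how high is the barrier?

Answer: H6-C6 has to break and H6-C4 has to form. The chain C6, C2, C7, N3, N1, C4 links the two carbons, so H6 moves between its two ends. In the reactant, C6 is the carbon of a methyl group on C2, and C2 carries a second methyl group and a double bond to C7. C7 bears a methyl group of its own and N3, the nitrogen with the formal negative charge. N3 is joined to N1, the nitrogen with the formal positive charge, and N1 is triple-bonded to C4. C4 carries the bromophenyl ring and, in the reactant, no hydrogen. In the product, C6 is a methylene end on C2, and C4 bears the former H6. C6-C2 rises to a double bond. C7-N3 rises to a double bond. C2-C7 drops to a single bond. N1-C4 is triple as drawn in the reactant and double as drawn in the product.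

As drawn, from left to right, this step is a [1,6] shift of hydrogen from a methyl group, cis to the dipole on the far carbon of the vinyl group, to the nitrile carbon of an N-vinyl nitrile imine, giving an azine. This shift is one of two rival steps of this nitrile imine, and this calculation does not show it to beat the other, ring closure to a 4H-pyrazole.

For the path, unless something else is named, an energy here is an electronic energy at B3LYP-D3(BJ)/def2-SVP in the gas phase and a barrier is counted from the minimum at the reactant end of the path. Throughout, the charges are IAO charges and the bond orders are of Wiberg's kind, in the IAO basis. The path has a single stage.

The atoms to look at are H6, C4 and C6: at 26% of the stretch of the path in which the bonds change, the electronic energy at B3LYP-D3(BJ)/def2-SVP in the gas phase is 13.5 kcal/mol above the minimum at the reactant end of the path, with H6-C4 at 1.76 Å (bond order 0.12), H6-C6 at 1.13 Å (0.82).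

Where does the transition state lie? The transition state comes at 49% of the stretch of the path in which the bonds change.

What lengths and bond orders do H6-C4 and H6-C6 have at that point? At 49% of the stretch of the path in which the bonds change, the electronic energy at B3LYP-D3(BJ)/def2-SVP in the gas phase is 18.6 kcal/mol above the minimum at the reactant end of the path, with H6-C4 at 1.41 Å (bond order 0.40), H6-C6 at 1.32 Å (0.52).

Is this transition state early, central or late? Early or late is judged here by the bond orders: on average the two forming and breaking bonds have come 44% of their way at the transition state (early under 40%, late over 60%), which makes it central; the place on the way, in per cent of the stretch, is a second measure.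

How high is the barrier? The calculation finds a barrier that comes to 18.6 kcal/mol above the minimum at the reactant end of the path, in electronic energy at B3LYP-D3(BJ)/def2-SVP in the gas phase. Beside it stands a barrier that comes to 21.5 kcal/mol above the minimum at the reactant end of the path, in electronic energy at ωB97M-V/def2-TZVP//B3LYP-D3(BJ)/def2-SVP in the gas phase.

Beyond the transition state, the atoms to look at are again H6, C4 and C6: at 95% of the stretch of the path in which the bonds change, the electronic energy at B3LYP-D3(BJ)/def2-SVP in the gas phase is 2.3 kcal/mol above the minimum at the reactant end of the path, with H6-C4 at 1.10 Å (bond order 0.87), H6-C6 at 1.99 Å (0.04). The point at 95% of that stretch is not the path's end: its energy stands 27.8 kcal/mol above the minimum at the product end of the path. The step comes with a -25.5 kcal/mol reaction energy between the minima at the two ends of the path, in electronic energy at B3LYP-D3(BJ)/def2-SVP in the gas phase.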